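`C[C:4](C)([CH2:1]C1CCC1)[N+:5](=[O:3])[O-:6]`

C4 of `C[C:4](C)([CH2:1]C1CCC1)[N+:5](=[O:3])[O-:6]` carries two methyl groups and, through N5, the nitro group, whose oxygens are O3 and O6. As drawn, N5 has a formal plus charge and O6 a formal minus charge. Next to C4 stands C1, a methylene carbon that carries H1, a second hydrogen and the cyclobutyl group.

What does the reaction look like from end to end? As drawn, it reads `C[C:4](C)([CH2:1]C1CCC1)[N+:5](=[O:3])[O-:6]>>C[C:4](C)=[CH:1]C1CCC1.[N:5](=[O:3])[OH:6]`.

As drawn, from left to right, this step is a five-centre loss of nitrous acid from a nitroalkane.

Which bonds change between the named atoms? Two bonds break and one forms. C4-N5 breaks, which parts the nitro group from the carbon skeleton. H1-C1 breaks as well, which takes one hydrogen from the methylene carbon. H1-O6 forms, between that hydrogen and the oxygen with the formal minus charge.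

What is new in the products? One molecule has become two. C1-C4 rises to a double bond in the alkene `C[C:4](C)=[CH:1]C1CCC1`, where C1 now bears a single hydrogen. The other product is nitrous acid, `[O:3]=[N:5][OH:6]`, with the former H1 on O6 and both formal charges gone.

In the steps of this class one molecule passes through the saddle point; either barrier is a height above the reactant at its lowest located minimum; energies, harmonic frequencies and geometries are from B3LYP-D3(BJ)/def2-SVP, the gas ideal, 1 atm, 298.15 K.

Three terms lead from the electronic barrier to the free energy of activation: zero-point energy, thermal enthalpy, and minus the temperature times the entropy, each as a change.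

The electronic barrier of this step, 43.2 kcal/mol, becomes 36.9 kcal/mol in free energy: the correction amounts to -6.3 kcal/mol.

The entropy term alone comes to -1.3 kcal/mol: a single molecule keeps its translation and nearly all its rotation on the way to the saddle point.

A median correction of -5.3 kcal/mol comes from 94 counted steps of the class; the range -6.4 kcal/mol to -4.5 kcal/mol covers four of five; the step told here lies inside that range.

With only the electronic barrier of a further step in hand: take off 5.3 kcal/mol, keep 1.1 kcal/mol as margin; at least four of five counted steps lay inside.

Checked on this step itself: 37.9 kcal/mol from the rule, 36.9 kcal/mol from the calculation, a distance of 1.0 kcal/mol, inside the margin.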